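Which bonds have to be made and broken, between which named atoms, in `c1coc(C[C:2]#[CH:5])n1.C[S:9][OH:3]>>C[S@@:9]([C:2](Cc1ncco1)=[CH2:5])=[O:3]`?

As drawn, from left to right, this step is a syn addition of a sulfenic acid to an alkyne over five centres, giving the vinyl sulfoxide.

Two bonds are new on the product side, C5-H3 and C2-S9, and one is gone, O3-H3. H3 passes from O3 to C5. The C5-C2 triple bond of the alkyne stands as a double bond in the product.

What are the two molecules on the left? The alkyne `C#CCc1ncco1` has a methylene group at its inner carbon, and that methylene links it to the carbon between nitrogen and oxygen of a five-membered oxazole ring. The sulfenic acid `C[S:9][OH:3]` has S9 bonded to a methyl group and to O3, and O3 carries H3.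

What sits at the reacting atoms of the alkyne? C5 is the end carbon and carries one hydrogen. C2 is the inner carbon and carries the methylene group.

What stands on the right? The vinyl sulfoxide `[CH2:5]=[C:2](Cc1ncco1)[S@:9](C)=[O:3]` has a methylene end at C5, made up of H3 and the hydrogen that C5 already carried. C2 carries S9 and the methylene group that leads to the oxazole ring. S9 carries the methyl group, C2 and a doubly bonded O3, and the drawing gives S9 a defined configuration.

By reaction energy is meant the difference between the separate, relaxed molecules of the two sides; the geometries come from B3LYP-D3(BJ)/def2-SVP and stay the same at both levels; the energies are electronic, in the gas phase.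

From B3LYP/def2-SVP to B3LYP-D3(BJ)/def2-SVP this step's reaction energy goes from -21.4 kcal/mol to -29.3 kcal/mol; that is a shift of -7.9 kcal/mol.

Within the class, over 289 counted steps, the shift has its median at -7.2 kcal/mol; -9.7 kcal/mol to -5.6 kcal/mol holds eight of ten; this step is among those counted and lies inside that span.

Given a further step of the class, its reaction energy at B3LYP/def2-SVP less 7.2 kcal/mol stands for the one at B3LYP-D3(BJ)/def2-SVP, allowing 2.5 kcal/mol, that span's farthest reach from its median; the margin is on the shift between the two levels alone, not on how accurate either level is.

On this step: -21.4 kcal/mol less 7.2 kcal/mol gives -28.6 kcal/mol, against -29.3 kcal/mol at B3LYP-D3(BJ)/def2-SVP, a gap of 0.7 kcal/mol, inside the margin.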